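How far along its path does the saddle point of this step lie, and does the step go with its class?

Begin with the groups at the reacting atoms, which the drawn reaction lays out: `O=C(C(F)(F)F)[C:1](CCC/[CH:8]=[CH:5]/[CH:2]=[CH2:9])=[CH2:6]>>O=C(C(F)(F)F)[C@:1]12CCC[C@H:8]1[CH:5]=[CH:2][CH2:9][CH2:6]2`. The step drawn here, read from left to right, is an intramolecular Diels-Alder reaction.

Take the reactant, `[CH2:9]=[CH:2]/[CH:5]=[CH:8]/CCC[C:1](=[CH2:6])C(=O)C(F)(F)F`, atom by atom. C1 is an alkene carbon with no hydrogen. It is doubly bound to C6 and carries two further substituents: a ketone carbonyl carbon, which in turn bears a trifluoromethyl group, and a chain of three methylene groups. C6 is a methylene end with no other group on it. The chain ends at C8, which has one hydrogen and stands at one end of the diene. That diene runs C8, C5, C2, C9, with its double bonds at C8-C5 and C2-C9. C5 and C2 each have one hydrogen and no other group. C9 is a methylene end, as C6 is. The alkene and the diene belong to one molecule, joined through the chain.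

Now the bonds. Two bonds form in this step. C9-C6 joins the two methylene ends, and C8-C1 joins the two carbons that carry the chain. C1 is linked to C8 through the chain already, so a new ring closes there. C6-C1 drops to a single bond. C9-C2 and C5-C8 each drop to a single bond as well, and C2-C5 rises to a double bond, between the two inner carbons of the former diene.

The product, `O=C(C(F)(F)F)[C@@:1]12[CH2:6][CH2:9][CH:2]=[CH:5][C@@H:8]1CCC2`, has a six-membered ring and a five-membered ring that share one bond. The ring with the double bond runs C1, C8, C5, C2, C9, C6. The other ring runs from C1 through the three methylene groups to C8, and the bond that the two rings share is C8-C1. C1 now bears four carbons and no hydrogen, with the carbonyl carbon and its trifluoromethyl group unchanged on it. C8 keeps its one hydrogen.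

How far have C9-C6 and C8-C1 come at the saddle point, and where does that put this step among its like?

How far a bond has come means the share that it has made of its change in Wiberg bond order between the path's two ends; energies are electronic, at B3LYP-D3(BJ)/def2-SVP, in the gas phase, counted from the minimum at the reactant end of the path. This step's barrier is 14.3 kcal/mol and its reaction energy -30.5 kcal/mol. The saddle point has C9-C6 at 2.16 Å (bond order 0.40) and C8-C1 at 2.47 Å (bond order 0.20). The 166 steps of its class, computed alike, have a median of 35% for how far the two forming bonds have come at the saddle point, and eight of ten lie between 33% and 38%; here it is 31% on the mean: this step lies under the lower end of that span. Halved at the median of their reaction energies, -36.3 kcal/mol, these steps show a median of 34% at the saddle points of the more downhill half and of 37% in the other half: in this class the bonds have come less far at the saddle points of the more downhill steps; this step is of the less downhill half. The 87 classes computed alike, cut in three by their median reaction energies: in the most downhill third (-107.9 kcal/mol to -31.5 kcal/mol) the classes' saddle points lie at a median of 27%, in the middle third at 39%, in the third at the uphill end (-9.5 kcal/mol to +39.7 kcal/mol) at 51%; this step's class, at -36.3 kcal/mol, is of the first third; for related steps textbooks know this direction, the more downhill the earlier the saddle point, as the Hammond postulate. Within 3 points of the median of this step's class: there lie eight of ten or more of its steps, and so much a next step of the class has to allow for; less far the more downhill that next step is.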